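Start with what sits around the reacting atoms. The first partner, `C[N-:1][N+:7]#[C:8]C(F)(F)F`, is a chain of three reacting atoms: N1 carries a methyl group and a formal negative charge, N7 in the middle carries the formal positive charge, and C8 at the other end bears the trifluoromethyl group. The second partner, `CC(=O)[C:9](C)=[CH2:6]`, is an alkene. One end, C6, is a plain methylene carbon. The other end, C9, has a methyl group and an acetyl group on it and no hydrogen at all.

The product is `CC(=O)[C@:9]1(C)[N:1](C)[N:7]=[C:8](C(F)(F)F)[CH2:6]1`, a ring of five atoms as drawn. To get there, C8-C6 forms and N1-C9 forms. The methylene carbon ends up next to the carbon with the trifluoromethyl group, and the carbon with the acetyl group ends up on the methylated nitrogen, as a centre with four different neighbours. Inside the partners, C8-N7 drops to a double bond, and C6-C9 drops to a single bond. In the transition state the reacting atoms form a ring of five atoms, and the carbonyl of the acetyl group is s-trans to the reacting C6-C9 double bond.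

That leaves three things open. Do the two new bonds change together or one after the other? Where on the path does the transition state lie? How high is the climb?

Two conventions are needed for walking the path. For the energies, what follows is electronic energy at B3LYP-D3(BJ)/def2-SVP in the gas phase wherever nothing else is named, with each barrier counted from the complex of the two partners. For the bonds, the bond orders are of Wiberg's kind, in the IAO basis.

Look at the reactant end of the path, and there at the two gaps that have to close, one at the methylene end of the alkene and one at its substituted end. In the computed path, 1% into the stretch of the path in which the bonds change, the electronic energy at B3LYP-D3(BJ)/def2-SVP in the gas phase stands at 3.2 kcal/mol above the complex of the two partners; C8-C6 is 2.67 Å long (bond order 0.07), N1-C9 is 2.80 Å long (0.04).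

Next comes the top of the hill. As the calculation locates it, the transition state lies at 26% of the stretch of the path in which the bonds change. The climb to that point comes out as a barrier in electronic energy above the complex of the two partners at B3LYP-D3(BJ)/def2-SVP in the gas phase that comes to 4.9 kcal/mol. A second energy on the same geometries yields a barrier in electronic energy above the complex of the two partners at ωB97M-V/def2-TZVP//B3LYP-D3(BJ)/def2-SVP in the gas phase that comes to 8.2 kcal/mol.

Beyond the top, the thing to watch is again the pair of new bonds, now on the product side, and how each compares with an ordinary single bond of its kind. On that side, 75% into the stretch of the path in which the bonds change, the electronic energy at B3LYP-D3(BJ)/def2-SVP in the gas phase stands at 25.9 kcal/mol below the complex of the two partners; C8-C6 is 1.58 Å long (bond order 0.94), N1-C9 is 2.03 Å long (0.59).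

What remains is the question of sequence for the carbon-carbon bond and the nitrogen-carbon bond. The answer from following the bond orders over the whole stretch: along the path C8-C6 changes before N1-C9.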